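`CC/[CH:7]=[N+:4](/C)[O-:2].FC(F)(F)C[C:1]#[CH:5]>>CC[C@H:7]1[N:4](C)[O:2][CH:5]=[C:1]1CC(F)(F)F`

`CC/[CH:7]=[N+:4](/C)[O-:2].FC[C:1]#[CH:5]>>CC[C@@H:7]1[N:4](C)[O:2][CH:5]=[C:1]1CF`

Read from left to right, both reactions drawn here are of one class: each is a 1,3-dipolar cycloaddition of a nitrone to an alkyne.

Same in both: the nitrone. Its carbon C7 carries an ethyl group and a hydrogen and is doubly bonded to N4, which carries a methyl group and the oxygen O2. N4 is drawn with a formal plus charge, O2 with a formal minus charge. The alkyne in each reaction is terminal: C5 is the end carbon with its hydrogen, C1 the inner carbon, and C1-C5 the triple bond. Two bonds form in each reaction: C7-C1 and O2-C5. Nothing is drawn as breaking outright: C7-N4 drops to a single bond, C1-C5 goes from triple to double, and the formal charges are gone in the products. The one change sits on the side chain of the alkyne. C1 carries a methylene carbon in both reactions. In the trifluoromethyl member that methylene carbon bears a trifluoromethyl group, in the fluoro member a single fluorine. The changed group therefore stands one carbon away from C1, an atom that gains a bond, and is itself no reacting atom. Each product is a five-membered ring of O2, N4, C7, C1 and C5, in that order, keeping its ethyl group, methyl group and side chain where they were.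

The energies at both levels rest on the geometries optimised at B3LYP-D3(BJ)/def2-SVP; both members' barriers are counted from the separated molecules; two barriers that lie 1.0 kcal/mol or less apart count as too close to call; every barrier below is an electronic energy in the gas phase.

At B3LYP-D3(BJ)/def2-SVP the calculation gives 8.0 kcal/mol for the trifluoromethyl member and 5.4 kcal/mol for the fluoro member: the two lie 2.6 kcal/mol apart, and the fluoro member has the lower barrier.

The barriers at ωB97M-V/def2-TZVP are 13.5 kcal/mol for the trifluoromethyl member and 10.7 kcal/mol for the fluoro member, a gap of 2.8 kcal/mol with the fluoro member as the lower.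

With the change of level the trifluoromethyl member's barrier moves by +5.5 kcal/mol and the fluoro member's by +5.3 kcal/mol: the gap (the fluoro member's barrier less the trifluoromethyl member's) goes from -2.6 kcal/mol to -2.8 kcal/mol and so moves by 0.2 kcal/mol.

Among 326 counted pairs that 329 reactions of the class form, 4.8 kcal/mol is the median size of a barrier's move and 0.5 kcal/mol that of a gap's; eight of ten gaps move by 0.9 kcal/mol or less; of the 221 pairs whose gap is called at B3LYP-D3(BJ)/def2-SVP, the order at ωB97M-V/def2-TZVP is the same in 181, the reverse in 1 and too close to call in 39; the count takes in this pair too.

When a further pair of the class is taken up, take the gap at B3LYP-D3(BJ)/def2-SVP as the estimate of the gap at ωB97M-V/def2-TZVP, usually to within 0.9 kcal/mol; a barrier by itself moves by 4.8 kcal/mol in the median, at least twice as far as a gap (0.5 kcal/mol); these numbers are on the change of level alone, not on how true either level is.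

This pair's gap moves by 0.2 kcal/mol, within the allowance of 0.9 kcal/mol; and the order stands: the lower barrier is the fluoro member's at B3LYP-D3(BJ)/def2-SVP and at ωB97M-V/def2-TZVP.

How often such an estimate holds was counted on some computed cases of the class; for further cases it may hold less often.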